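When one allyl vinyl ether can fold its six reacting atoms into either of two ring shapes, which shape gives which barrier, and what sets the two saddle points apart?

The starting structure is `N#C/[CH:8]=[CH:3]\[CH2:9][O:5][CH:7]=[CH2:1]`. An oxygen atom, O5, links a vinyl group, made of C7 and C1, to a methylene carbon, C9. C9 is bonded to C3, C3 is doubly bonded to C8, and C8 carries the cyano group. Read along the chain, the atoms C1, C7, O5, C9, C3 and C8 stand in a row, and the two ends of that row, C1 and C8, are not bonded to each other. The rearrangement is written `N#C/[CH:8]=[CH:3]\[CH2:9][O:5][CH:7]=[CH2:1]>>N#C[C@H:8]([CH2:1][CH:7]=[O:5])[CH:3]=[CH2:9]`. One bond forms, C1-C8, and one bond breaks, O5-C9. The remaining four bonds of the row change their order. C7-O5 rises to a double bond and gives the aldehyde group of the product. C9-C3 rises to a double bond and gives the terminal vinyl group. C1-C7 drops to a single bond, and C3-C8 drops to a single bond.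

The list of changing bonds is identical for both paths. At the transition state the reacting atoms form a ring of six atoms, and the paths are named by the shape of that ring: chair and boat. C8 becomes a stereocentre in the product. As drawn, the chair path ends at `[CH2:9]=[CH:3][C@H:8](C#N)[CH2:1][CH:7]=[O:5]`, the boat path at `[CH2:9]=[CH:3][C@@H:8](C#N)[CH2:1][CH:7]=[O:5]`; these are mirror images, and since the reactant is achiral, each path gives both equally. Three questions are open. How far apart are the reacting atoms at each saddle point? How far has each bond come? How high is each barrier?

The chair path is taken up to begin with. Its optimised saddle point has C1-C8 at 2.36 Å and O5-C9 at 1.95 Å at the chair transition state. A word on how far the bonds have changed needs a definition: the bond orders are of Wiberg's kind, in the IAO basis, at B3LYP-D3(BJ)/def2-SVP. By that count, the two forming and breaking bonds have made 44% of their change in bond order on average at the chair transition state. Which of the two bonds has come further? In the calculation, O5-C9 is further along than C1-C8 at the chair transition state.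

The boat path is followed in the same way. Its saddle point shows C1-C8 at 2.47 Å and O5-C9 at 2.03 Å at the boat transition state. For the bond orders, the two forming and breaking bonds have made 46% of their change in bond order on average. As for the two bonds taken singly, at the boat transition state, C1-C8 is less advanced than O5-C9. Where along the way from reactant to product do the two saddle points lie? By the computed bond orders, the transition state is central in both paths.

The barriers come next, and they need a convention: the level is ωB97M-V/def2-TZVP//B3LYP-D3(BJ)/def2-SVP in the gas phase and the energies are given in electronic energy, unless something else is named; a barrier is counted from the reactant at its lowest located minimum. Both paths start from one reactant, which gives them a common zero. The calculation finds that going from the boat path to the chair path lowers the barrier in electronic energy above the reactant at its lowest located minimum at ωB97M-V/def2-TZVP//B3LYP-D3(BJ)/def2-SVP in the gas phase by 6.2 kcal/mol, from 41.1 kcal/mol to 34.9 kcal/mol. On these numbers, the chair path is favoured over the boat path, of the paths computed.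

What does each path deliver at its end? For the products, the reaction energy in electronic energy between the separate, relaxed molecules of the two sides at ωB97M-V/def2-TZVP//B3LYP-D3(BJ)/def2-SVP in the gas phase on the boat path, -14.2 kcal/mol, and that on the chair path, -14.7 kcal/mol, are about the same. The small gap between the enantiomers can only come from the conformers computed.

The two transition states can now be set side by side, one quantity at a time. For the forming bond, C1-C8 at the chair transition state, 2.36 Å, is shorter than that bond at the boat transition state, 2.47 Å. For the breaking bond, O5-C9 at the boat transition state, 2.03 Å, is longer than that bond at the chair transition state, 1.95 Å. For the average progress, the mean share of their change in bond order that the two forming and breaking bonds have made at the boat transition state, 46%, and that at the chair transition state, 44%, are about the same. How evenly do the six bonds change? On that measure, the synchronicity at the chair transition state, 0.70, is larger than that at the boat transition state, 0.63.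

The geometries were optimised with a method of their own, and the barriers can be read there too: the barrier in electronic energy above the reactant at its lowest located minimum at B3LYP-D3(BJ)/def2-SVP in the gas phase on the boat path, 34.1 kcal/mol, is higher than that on the chair path, 29.2 kcal/mol.

And the O5-C9 distance at the transition state, set against the barrier?

In this pair the lower barrier in electronic energy above the reactant at its lowest located minimum at ωB97M-V/def2-TZVP//B3LYP-D3(BJ)/def2-SVP in the gas phase goes with the shorter O5-C9 distance at the transition state.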